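`C[N:1]=[N+:4]=[N-:5].C[C:8](C)=[CH2:6]>>C[N:1]1[N:4]=[N:5][C:8](C)(C)[CH2:6]1`

`Clc1ccccc1[N:1]=[N+:4]=[N-:5].C[C:8](C)=[CH2:6]>>C[C:8]1(C)[N:5]=[N:4][N:1](c2ccccc2Cl)[CH2:6]1`

As drawn, from left to right, either reaction is a 1,3-dipolar cycloaddition of an azide to an alkene.

The methyl member and the 2-chlorophenyl member share one alkene and one reacting skeleton. That alkene carries a methylene end, C6, joined by a double bond to C8, which bears two methyl groups. Each azide is a chain of three nitrogens, N1, N4 and N5, with the substituent on N1, a formal positive charge on N4 and a formal negative charge on N5. In both reactions two new bonds form: N1-C6 closes on the methylene end of the alkene, and N5-C8 closes on the carbon with the two methyl groups. C6-C8 drops to a single bond and N1-N4 drops to a single bond; N4-N5 is drawn double on both sides. The one group that is changed is the substituent on N1, an atom that gains a bond in the reaction: a methyl group in the methyl member, and in the 2-chlorophenyl member a phenyl ring joined to N1 through a ring carbon, with chlorine on the neighbouring ring carbon. Each product is a neutral five-membered ring of N1, N4, N5, C8 and C6, with the changed group on N1 and the two methyl groups on C8.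

One set of geometries, from the gas phase, serves both media; the kind of energy and the level stay the same throughout: electronic energy, at B3LYP-D3(BJ)/def2-SVP; either member's barrier starts from the separated molecules; two barriers that lie 1.0 kcal/mol or less apart count as too close to call.

For the methyl member the barrier in the gas phase is 15.7 kcal/mol, for the 2-chlorophenyl member it is 13.9 kcal/mol: the 2-chlorophenyl member has the lower one, by 1.8 kcal/mol.

In a conductor-like polarizable continuum model of toluene the calculation gives 16.7 kcal/mol for the methyl member and 14.3 kcal/mol for the 2-chlorophenyl member, a gap of 2.4 kcal/mol with the 2-chlorophenyl member as the lower.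

With the change of medium the methyl member's barrier moves by +1.0 kcal/mol and the 2-chlorophenyl member's by +0.4 kcal/mol; taken as the 2-chlorophenyl member's barrier less the methyl member's, the gap is -1.8 kcal/mol in the gas phase and -2.4 kcal/mol in the conductor-like model of toluene, a move of 0.6 kcal/mol.

Taking the counted pairs of the class together, 490 pairs of 505 reactions, 0.8 kcal/mol is the median size of a barrier's move and 0.3 kcal/mol that of a gap's; eight of ten gaps move by 0.6 kcal/mol or less; the order that is called in the gas phase, in 278 pairs, stands in the conductor-like model of toluene in 253, is turned round in none and is too close to call in 25; the count holds this pair too.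

With a further pair of the class in view, take the gap in the gas phase as the estimate of the gap in the conductor-like model of toluene, usually to within 0.6 kcal/mol; the barriers themselves move at least twice as far: 0.8 kcal/mol in the median against 0.3 kcal/mol; none of these numbers says how accurate the continuum model is.

The gap of this pair moves by 0.6 kcal/mol, which lies within the 0.6 kcal/mol of eight in ten; the pair's order holds: the 2-chlorophenyl member has the lower barrier in the gas phase and in the conductor-like model of toluene.

How often such an estimate holds was counted on some computed cases of the class; for further cases it may hold less often.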